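The task: follow the step `C[C:5](=[CH:3][CH-:6][N+:10](c1cccc(F)c1)=[CH2:4])[CH3:2]>>C[C:5](/[CH:3]=[CH:6]\[N:10](c1cccc(F)c1)[CH3:4])=[CH2:2]` along its path, and state where its transition state lies and how high its barrier is.

Read the reactant `[CH2:4]=[N+:10]([CH-:6][CH:3]=[C:5](C)[CH3:2])c1cccc(F)c1` outward from nitrogen. N10 bears a formal positive charge and carries three groups: a fluorophenyl ring, the methylene carbon C4 joined to it by a double bond, and C6, which bears a formal negative charge. C6 is joined by a single bond to C3, and C3 by a double bond to C5. C5 carries two methyl groups, one of them C2, and C2 holds H2. The drawn product `[CH2:2]=[C:5](C)/[CH:3]=[CH:6]\[N:10]([CH3:4])c1cccc(F)c1` has no formal charges: C4 is a methyl group on N10, C2 is a methylene end doubly bonded to C5, and C3 and C6 are joined by a double bond.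

As drawn, from left to right, this step is a [1,6] shift of hydrogen from a methyl group, cis to the dipole on the far carbon of the vinyl group, to the methylene end of a vinyl azomethine ylide, giving an N-methyl-1-aminodiene.

In the drawing, one bond forms, H2-C4, and one breaks, H2-C2. Among the other bonds, C2-C5 rises to a double bond and C3-C6 rises to a double bond, while C5-C3 drops to a single bond and N10-C4 drops to a single bond. The chain from C2 to C4 runs through C5, C3, C6 and N10, so H2 leaves one end of a six-atom chain and arrives at the other.

The path is now followed in energy and in bond order. The setting, unless another is named: electronic energy, B3LYP-D3(BJ)/def2-SVP, the gas phase, with a barrier measured from the minimum at the reactant end of the path. The bond orders are of Wiberg's kind, in the IAO basis and the charges are IAO charges.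

The atoms to watch are H2, C2 and C4. 3% of the way along the stretch of the path in which the bonds change, the electronic energy at B3LYP-D3(BJ)/def2-SVP in the gas phase lies 1.0 kcal/mol above the minimum at the reactant end of the path; H2-C4 measures 1.93 Å (bond order 0.11), H2-C2 measures 1.13 Å (0.84).

Where does the transition state lie? 35% of the stretch of the path in which the bonds change lies before the transition state. Early or late is judged here by the bond orders: on average the two forming and breaking bonds have come 30% of their way at the transition state (early under 40%, late over 60%), which makes it early; the place on the way, in per cent of the stretch, is a second measure.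

How high is the barrier? The calculation gives a 2.7 kcal/mol barrier above the minimum at the reactant end of the path, in electronic energy at B3LYP-D3(BJ)/def2-SVP in the gas phase, and beside it stands a 5.4 kcal/mol barrier above the minimum at the reactant end of the path, in electronic energy at ωB97M-V/def2-TZVP//B3LYP-D3(BJ)/def2-SVP in the gas phase. Along the path the bonds change in one stage.

Now look again at H2 between C4 and C2. 94% of the way along the stretch of the path in which the bonds change, the electronic energy at B3LYP-D3(BJ)/def2-SVP in the gas phase lies 20.0 kcal/mol below the minimum at the reactant end of the path; H2-C4 measures 1.10 Å (bond order 0.89), H2-C2 measures 1.99 Å (0.05). At 94% of that stretch the path is not yet at its end: the energy there lies 6.8 kcal/mol above the minimum at the product end of the path. The step has a reaction energy that comes to -26.8 kcal/mol between the minima at the two ends of the path, in electronic energy at B3LYP-D3(BJ)/def2-SVP in the gas phase.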